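`Clc1ccc([C:4]#[N+:5][S-:7])cc1.CCO[C:6]#[CH:2]>>CCO[c:6]1[c:4](-c2ccc(Cl)cc2)[n:5][s:7][cH:2]1`

`c1ccc([C:4]#[N+:5][S-:7])cc1.CCO[C:6]#[CH:2]>>CCO[c:6]1[c:4](-c2ccccc2)[n:5][s:7][cH:2]1`

The pair shown is made of two reactions of a single class: each time, from left to right as drawn, a 1,3-dipolar cycloaddition of a nitrile sulfide to an alkyne.

The 4-chlorophenyl member and the phenyl member take the same alkyne on the left-hand side: C6 carries the ethoxy group through its oxygen, and C2, the other alkyne carbon, carries a hydrogen. The second left-hand molecule in each member is a nitrile sulfide, with C4 triply bonded to N5, a formal positive charge on N5 and a formal negative charge on S7. The right-hand side of each member is one molecule, a five-membered ring of C4, N5, S7, C2 and C6, and it holds no formal charges. Two bonds form, C4-C6 and S7-C2, and these close the ring. No pair of labelled atoms comes apart: C4-N5 and C6-C2, each drawn triple on the left, stand on the right as bonds of the ring. The one group that differs is the aryl group on C4: a phenyl ring in the phenyl member, and in the 4-chlorophenyl member a phenyl ring with chlorine on the carbon opposite its point of attachment. On each side this group sits directly on C4, an atom whose bonds change, and the chlorine stands further off, across that ring from C4.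

The four reaction energies are electronic energies, computed at B3LYP-D3(BJ)/def2-SVP; for both members the reaction energy is taken between the separate, relaxed molecules of the two sides, right-hand side less left-hand side; a difference of 1.0 kcal/mol or less is too close to call; above that, the lower reaction energy is the more negative or less positive one; the structures of reactants and products were optimised once, in the gas phase, and both media use them. The reaction energies in the gas phase are -85.4 kcal/mol (the 4-chlorophenyl member) and -84.3 kcal/mol (the phenyl member): the 4-chlorophenyl member is lower in reaction energy by 1.1 kcal/mol. In a conductor-like polarizable continuum model of acetonitrile the reaction energy of the 4-chlorophenyl member is -81.7 kcal/mol and that of the phenyl member -80.7 kcal/mol; neither is named as the lower, since 1.0 kcal/mol is too close to call. The phenyl member's reaction energy less the 4-chlorophenyl member's equals the energy of an exchange on paper, in which the phenyl member's reaction runs forwards and the 4-chlorophenyl member's backwards. The shifts from the gas phase to the conductor-like model of acetonitrile are +3.7 kcal/mol (the 4-chlorophenyl member) and +3.6 kcal/mol (the phenyl member); the difference reads +1.1 kcal/mol in the gas phase and +1.0 kcal/mol in the conductor-like model of acetonitrile and so changes by 0.1 kcal/mol. For this class the count runs over 434 pairs, which draw on 325 reactions: 0.4 kcal/mol is the median size of a difference's change, 3.4 kcal/mol that of a reaction energy's shift; in eight pairs out of ten the change is 0.9 kcal/mol or less; of 229 pairs with a lower member in the gas phase, that member is still the lower in the conductor-like model of acetonitrile in 196, the other one in 6, and the call is too close in 27; this pair was itself counted for the class. Looking ahead to the next pair of this class, take the difference in the conductor-like model of acetonitrile to be its value in the gas phase: within 0.9 kcal/mol of that value eight times out of ten; the lower member stays the lower in 196 of 229 pairs that can be ranked; one reaction energy alone shifts by 3.4 kcal/mol in the median, at least double the 0.4 kcal/mol of a difference; agreement between the two settings is counted; the accuracy of the continuum model is a separate matter. In this pair the difference changes by 0.1 kcal/mol, within the rule's 0.9 kcal/mol; and a ranking is possible in the gas phase (the 4-chlorophenyl member lower) but not in the conductor-like model of acetonitrile.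

How often such an estimate holds was counted on some computed cases of the class; for further cases it may hold less often.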